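Fluorine on a bridgehead carbon and a para-nitrophenyl group on the next carbon mark the left side of the reaction as drawn, `O=[N+]([O-])c1ccc([C:8]2=[CH:10][C@H:1]3[O:7][C:6](=O)[C@:3]2(F)[CH:9]=[CH:2]3)cc1>>O=[C:6]=[O:7].O=[N+]([O-])c1ccc(-[c:8]2[c:3](F)[cH:9][cH:2][cH:1][cH:10]2)cc1`. The step drawn here, read from left to right, is a retro-Diels-Alder loss of carbon dioxide from the bicyclic adduct of a 2-pyrone and an alkyne. The left side is a single bicyclic molecule in which three bridges, each of two atoms, link two bridgehead carbons. The bridgeheads are C3, which bears the fluorine, and C1, which bears a hydrogen. C3 also carries the carbonyl carbon C6, and C6 is singly bonded to the ring oxygen O7, itself bonded to C1, which makes this bridge a cyclic ester. Another bridge is the double bond between C8 and C10, with the para-nitrophenyl group on C8 and a hydrogen on C10. The remaining bridge is the double bond between C9 and C2, each of these carbons bearing a hydrogen. The right side holds two molecules. One is carbon dioxide, made up of C6, O7 and the carbonyl oxygen of the left side. The other is a benzene ring built from C1, C2, C9, C3, C8 and C10, with fluorine on C3 and the para-nitrophenyl group on the adjacent C8. Two bonds are gone on the product side: C3-C6 breaks and C1-O7 breaks. No bond joins a pair of atoms that were apart on the left. C3 ends with three neighbours, the fluorine, C8 and C9, and C1 with three, the hydrogen, C2 and C10. In carbon dioxide, O7-C6 rises to a double bond. Both levels are run on one set of geometries, from B3LYP-D3(BJ)/def2-SVP; by reaction energy is meant the difference between the separate, relaxed molecules of the two sides; all energies are electronic energies in the gas phase. This step's reaction energy is -51.2 kcal/mol at B3LYP-D3(BJ)/def2-SVP and -47.5 kcal/mol at ωB97M-V/def2-TZVP: the reaction energy shifts by +3.7 kcal/mol. Among the 367 steps counted for this class, the same change of level shifts the reaction energy by +3.6 kcal/mol in the median, by +3.0 kcal/mol to +4.4 kcal/mol in eight of ten; this step, one of those counted, lies inside that span. For a further step in this class, the class's rule gives that step's reaction energy at ωB97M-V/def2-TZVP as the one at B3LYP-D3(BJ)/def2-SVP plus 3.6 kcal/mol, give or take 0.8 kcal/mol (how far that span reaches from its median); it is the shift's spread that the margin measures: how near either level comes to the true value is another matter. On this step: -51.2 kcal/mol plus 3.6 kcal/mol gives -47.6 kcal/mol; the value computed at ωB97M-V/def2-TZVP is -47.5 kcal/mol, a gap of 0.1 kcal/mol, inside the margin.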